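Here is a step, `N[NH:6][NH:5][CH2:1][CH:2]=O>>[NH:5]=[CH2:1].N[NH:6][CH:2]=O`: what happens in it, and how high is its barrier?

N6-C2 has to be made, C1-C2 and N6-N5 have to be broken, and C1-N5 rises to a double bond. Steps of two public data sets, computed anew, with the same pattern of forming, breaking and order-changing bonds between the same elements make up its class.

Take the reactant atom by atom: `N[NH:6][NH:5][CH2:1][CH:2]=O`. It is an open chain with no ring and no formal charge: three nitrogens in a row, then two carbons, and an oxygen doubly bonded to the end carbon. The terminal amino group is bonded to N6, N6 to N5, N5 to C1, and C1 to C2. N6 and N5 each bear one hydrogen. C1 is a methylene carbon with two hydrogens. C2 is the carbon of an aldehyde group and bears one hydrogen and the oxygen.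

The four reacting atoms are the consecutive chain atoms N6, N5, C1 and C2, and the bond to be made joins the two ends of that stretch. At the saddle point these atoms form a ring of four atoms. One reactant gives two products, and every hydrogen stays on the atom that bears it.

One product is methanimine, `[NH:5]=[CH2:1]`, with its new double bond between C1 and N5; C1 bears two hydrogens and N5 one. The other is formohydrazide, `N[NH:6][CH:2]=O`, with its new bond between C2 and N6: C2 now bears the oxygen, its hydrogen and N6, and N6 bears its hydrogen and the amino group.

Both barriers are electronic energies in the gas phase, counted from the minimum at the reactant end of the path, on geometries from B3LYP-D3(BJ)/def2-SVP.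

The barrier of this step: 61.9 kcal/mol at M06-2X/def2-TZVP; 60.7 kcal/mol at ωB97M-V/def2-TZVP; the move, -1.2 kcal/mol.

Of its class 48 steps are computed alike: for them that move has a median of -1.0 kcal/mol, and eight of ten lie between -1.9 kcal/mol and 0.0 kcal/mol: this step lies inside that span.

A next step of this class computed alike: its barrier at M06-2X/def2-TZVP plus the class's median, give or take 1.0 kcal/mol, is what to expect at ωB97M-V/def2-TZVP: it held in eight of ten or more of these steps.

On this step itself 61.9 kcal/mol with the median added gives 60.9 kcal/mol, 0.2 kcal/mol from the 60.7 kcal/mol at ωB97M-V/def2-TZVP: within that allowance; without the median added the miss is 1.2 kcal/mol; this step is one of the 48 steps counted.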